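I have the substrate `[C@@H]1([C@@H](Br)C(=O)Oc2c1cc(Br)c([O-])c2Br)C`, the fluorobenzyl bromide `c1(ccc(cc1)F)CBr` and one step: `Br[C@@H]1[C@@H](c2c(c(Br)[c:6](c(Br)c2)[O-:2])OC1=O)C.c1c(F)ccc(c1)[CH2:5][Br:8]>>[C@@H]1(Br)[C@H](C)c2cc(Br)[c:6]([O:2][CH2:5]c3ccc(F)cc3)c(c2OC1=O)Br.[Br-:8]`. The forecaster thought that O2 would attack C5 from the back and expel bromide. The change drawn is an SN2 attack on an alkyl halide by an aryloxide. In the substrate O2 stands on ring carbon C6 and bears the negative charge. In the fluorobenzyl bromide C5 bears Br8. O2-C5 forms and C5-Br8 breaks. How large is the barrier, and how long are those two bonds at the saddle point?

The forecaster reasoned that O2 would be a weak nucleophile for an oxyanion. It expected the charge to spread into the ring. It expected the two ortho bromines and the lactone framework to reduce that charge further. Those bromines should flank O2 and hinder its approach. The forecaster judged that this would raise the barrier against simple phenoxide. The electrophile should work the other way. The forecaster expected overlap with the fluorophenyl ring to stabilise the transition state at C5. Bromide should be an excellent leaving group. The forecaster concluded that the barrier would be set by both effects. The forecaster reasoned that a poor nucleophile would give a transition state not especially early. It should also be fairly loose at a benzylic centre. The forecaster expected C5-Br8 to stretch on that account and O2-C5 to stay well beyond a finished ether bond.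

I turn to the calculation. OrbMol v2 (a neural network potential) produced the coordinates and energies. For the energy, barriers start from the partners' complex, as gas-phase electronic energy, if nothing else is said. The computation finds an 18.0 kcal/mol barrier. The blind forecast of 14.0 kcal/mol for the barrier came out 4.0 kcal/mol too low. The barrier is that of a single starting conformer.

Now the saddle point itself. Its geometry has an angle O2-C5-Br8 of 164° in the transition state. GFN2-xTB yielded charges and Wiberg bond orders. At the transition state I read a bond order of 0.38 for O2-C5 at the saddle point beside a bond order of 0.38 for C5-Br8. The bond from oxygen to the ring shows a bond order of 1.31 for C6-O2. The substrate has given up charge at the transition state, and the fluorobenzyl bromide has taken up charge at the saddle point.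

I come to the lengths and commit to each. For the bond to bromine, the structures give C5-Br8 measuring 1.98 Å at the reactant end of the path and a C5-Br8 distance of 2.66 Å at the transition state. The forecast of 2.38 Å for C5-Br8 came out 0.28 Å too short. Concerning the oxygen side, the computed geometries give O2-C5 of length 1.92 Å at the transition state and an O2-C5 distance of 1.47 Å at the path's end. The blind forecast of 2.02 Å for O2-C5 in the transition structure ended up 0.10 Å too long. The potential was built to copy ωB97M-V with def2-TZVPD.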